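`CC[C:5]#[N+:2][N-:6]C.C[C@H](C(F)(F)F)[CH:7]=[O:8]`

Two bonds have to be made, C5-O8 and N6-C7, and none has to be broken outright, in the step we have on the board: `CC[C:5]#[N+:2][N-:6]C.C[C@H](C(F)(F)F)[CH:7]=[O:8]>>CC[C:5]1=[N:2][N:6](C)[C@H:7]([C@H](C)C(F)(F)F)[O:8]1`. The step drawn here, read from left to right, is a 1,3-dipolar cycloaddition of a nitrile imine to a carbonyl group.

Let us read the left-hand side slowly. In the nitrile imine, `CC[C:5]#[N+:2][N-:6]C`, the chain runs from C5, which carries an ethyl group, through N2 to N6, which carries a methyl group. N2 bears the formal plus charge and N6 the formal minus charge. The carbonyl partner, `C[C@H](C(F)(F)F)[CH:7]=[O:8]`, has C7 doubly bonded to O8, and C7 carries one hydrogen and a carbon that bears a methyl group and a trifluoromethyl group.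

Now the right-hand side, `CC[C:5]1=[N:2][N:6](C)[C@H:7]([C@H](C)C(F)(F)F)[O:8]1`, where C5 is bonded to O8 and N6 is bonded to C7. The product as drawn holds a five-membered ring. Going round it we meet C5, N2, N6, C7 and O8, and C7 is now a stereocentre. C5-N2 drops from a triple to a double bond, and O8-C7 drops to a single bond. C5 keeps its ethyl group, N6 keeps its methyl group, and the side chain with the trifluoromethyl group stays bonded to C7.

We want to walk along the path with our eyes on the two new bonds, and for that we need our conventions on the board. Here the level is B3LYP-D3(BJ)/def2-SVP in the gas phase, energies are told in electronic energy and a barrier is measured from the complex of the two partners, save where something else is named. Charges are IAO charges and bond orders are Wiberg bond orders in the IAO basis.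

Let us look at the pair C5 and O8 and the pair N6 and C7. 1% of the way along the stretch of the path in which the bonds change, the electronic energy at B3LYP-D3(BJ)/def2-SVP in the gas phase lies 1.8 kcal/mol above the complex of the two partners; C5-O8 measures 2.67 Å (bond order 0.03), N6-C7 measures 2.47 Å (0.13).

Where on this stretch does the transition state lie? 42% of the stretch of the path in which the bonds change lies before the transition state. How high does it stand? The climb comes out as a barrier of 5.2 kcal/mol in electronic energy above the complex of the two partners at B3LYP-D3(BJ)/def2-SVP in the gas phase. Beside it we write a barrier of 4.5 kcal/mol in electronic energy above the complex of the two partners at ωB97M-V/def2-TZVP//B3LYP-D3(BJ)/def2-SVP in the gas phase.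

How far have the bond changes come at that saddle point? Judged by how far the bond changes have come at the transition state, 25% on average (under 40% early, over 60% late), the transition state is early; the per cent of the stretch says where it lies on the way, which is another measure. The path has a single stage.

We carry on over the saddle point and look again at C5-O8 and N6-C7, the two bonds that close the ring. 99% of the way along the stretch of the path in which the bonds change, the electronic energy at B3LYP-D3(BJ)/def2-SVP in the gas phase lies 38.9 kcal/mol below the complex of the two partners; C5-O8 measures 1.46 Å (bond order 0.95), N6-C7 measures 1.53 Å (0.94). The point at 99% of that stretch is not the path's end: its energy stands 6.4 kcal/mol above the minimum at the product end of the path. The calculation gives a reaction energy of -45.3 kcal/mol in electronic energy between the minima at the two ends of the path at B3LYP-D3(BJ)/def2-SVP in the gas phase. For steps of this kind the more reliable ωB97M-V/def2-TZVP puts the reaction energy about 8 kcal/mol lower than B3LYP-D3(BJ)/def2-SVP does, which would make it about -53 kcal/mol for this step.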